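Notes to self: one step, two small molecules, start with what sits where. On one side there is `C[C:3](N)([NH2:4])[CH3:5]`. C3 carries two amino groups and two methyl groups. One of the amino groups is N4, and one of the methyl carbons is C5, which holds the hydrogen H5. On the other side there is `C[C:8](C)=[CH2:2]`. C8 carries two methyl groups and a double bond to the methylene end C2. Neither C3 nor C8 carries a hydrogen.

The whole reaction as drawn: `C[C:8](C)=[CH2:2].C[C:3](N)([NH2:4])[CH3:5]>>C[C:3](N)=[CH2:5].C[C:8](C)([CH3:2])[NH2:4]`.

Reading the two sides against each other, two bonds form, N4-C8 and H5-C2. Two bonds break, C3-N4 and C5-H5. C3-C5 rises to a double bond, and C8-C2 drops to a single bond. The amino group that is not N4 stays on C3 and appears on no list of changing bonds. What comes out is `C=C(C)N`, with that amino group on the new double bond, and `C[C:8](C)([CH3:2])[NH2:4]`, where C8 holds N4 and three methyl groups. At the transition state the reacting atoms form a ring of six atoms.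

From the structures alone, what should happen? The forecaster reasoned that the amino group staying on C3 should donate its lone pair as C3-N4 stretches. It reasoned that the two methyl groups on C8 should stabilise the positive charge developing there as nitrogen comes in. The forecaster thought C5-H5 should get no such help until C3 had turned electron poor. Only then should the methyl hydrogen be acidic enough to move across to C2 as a proton. The forecaster concluded that C3-N4 should change before N4-C8, with the hydrogen shift following. It concluded that the path should run in two stages through one transition state. The forecaster judged that charge separation with no catalyst at hand should make the barrier high. The forecaster assumed a near-neutral overall energy and pictured the heavy bonds partly reorganised with the proton unmoved at the saddle; it judged that the transition state should be central.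

Now the calculation. Unless something else is named, an energy here is an electronic energy at B3LYP-D3(BJ)/def2-SVP in the gas phase, and a barrier is counted from the complex of the two partners. Bond orders are Wiberg bond orders in the IAO basis.

Four bonds to watch along the path: H5-C2 and N4-C8 as they form, C5-H5 and C3-N4 as they break. 1% into the stretch of the path in which the bonds change, the electronic energy at B3LYP-D3(BJ)/def2-SVP in the gas phase stands at 28.6 kcal/mol above the complex of the two partners; H5-C2 is 2.21 Å long (bond order 0.02), N4-C8 is 2.18 Å long (0.14), C5-H5 is 1.10 Å long (0.93), C3-N4 is 1.46 Å long (0.98).

Where on the path is the saddle point? The transition state lies at 45% of the stretch of the path in which the bonds change. And how high is it? The climb comes out as a barrier of 67.3 kcal/mol in electronic energy above the complex of the two partners at B3LYP-D3(BJ)/def2-SVP in the gas phase. Beside it stands a barrier of 70.0 kcal/mol in electronic energy above the complex of the two partners at ωB97M-V/def2-TZVP//B3LYP-D3(BJ)/def2-SVP in the gas phase. On the height: the blind forecast of 40.0 kcal/mol for the barrier in electronic energy above the complex of the two partners at B3LYP-D3(BJ)/def2-SVP in the gas phase lies 27.3 kcal/mol under the calculated value.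

At the saddle the thing to look at is H5: how far it stands from C5, how far from C2, and where the two nitrogen bonds have got to. 45% into the stretch of the path in which the bonds change, the electronic energy at B3LYP-D3(BJ)/def2-SVP in the gas phase stands at 67.3 kcal/mol above the complex of the two partners; H5-C2 is 1.40 Å long (bond order 0.49), N4-C8 is 1.65 Å long (0.76), C5-H5 is 1.48 Å long (0.44), C3-N4 is 1.56 Å long (0.84). The forecast that the proton would be unmoved at the saddle does not hold: H5 is already shared between C5 and C2. Worth noting: the point at 45% of that stretch is not the path's end: its energy stands 72.0 kcal/mol above the minimum at the product end of the path. The whole step has a -4.7 kcal/mol reaction energy in electronic energy between the minima at the two ends of the path at B3LYP-D3(BJ)/def2-SVP in the gas phase.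

Do the bonds change together or one after the other? Along the path C5-H5 and H5-C2 change together. Set against the departing nitrogen, along the path C5-H5 changes before C3-N4. So the forecast that the hydrogen shift would follow the change in C3-N4 does not hold. The two nitrogen bonds come next. N4-C8 is half changed at 30% of the stretch of the path in which the bonds change, and C3-N4 is half changed at 74% of that stretch. For the sequence of these two, the blind forecast that C3-N4 would change before N4-C8 along the path does not hold: along the path C3-N4 lags behind N4-C8. The forecast that the path would run in two stages holds: the path runs in two stages through a single transition state, with no minimum between them. As to the place of the saddle, the forecast that the transition state would be central holds: judged by how far the bond changes have come, the transition state is central.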